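A forecaster working blind could see the structures, the bonds that change, the level and the medium, and could see no number of the calculation. The step as drawn is `C[C:7](=[CH2:6])[O:2][CH2:8][C:1]#[C:5]c1cccc(C#N)c1>>C[C:7]([CH2:6][C:5](c1cccc(C#N)c1)=[C:1]=[CH2:8])=[O:2]`. As drawn, from left to right, this step is a propargyl Claisen-type [3,3]-sigmatropic rearrangement to an allene.

On the left, C7 carries a methyl group, the ether oxygen O2 and a double bond to the methylene end C6. O2 links C7 to the methylene carbon C8, and C8 is joined to C1, one end of the triple bond C1-C5. C5 bears a benzene ring with a cyano group in the meta position. On the right, C6 is joined to C5, O2 is a ketone oxygen on C7, and C1 is the middle carbon of an allene between C5 and C8. The bond C6-C5 forms and O2-C8 breaks. C7-O2 rises to a double bond, C6-C7 drops to a single bond, C8-C1 rises to a double bond, and the triple bond C1-C5 becomes a double bond. The six atoms C6, C7, O2, C8, C1 and C5 form the ring of the transition state.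

The forecaster pictured a cyclic transition state with bond breaking and bond making in one event. It reasoned that the barrier should come from a tight cyclic arrangement and from a linear alkyne that must bend. The forecaster expected the methyl group on C7 and the aryl group on C5 to lower the barrier slightly. It judged the meta cyano group too remote to change much. The forecaster guessed a figure for the barrier in free energy on these lines. The forecaster expected O2-C8 to be clearly stretched at the transition state. It expected C6-C5 to be still long because an alkyne carbon should be reluctant to bend. The forecaster reasoned that both distances should lie roughly midway between their reactant and product values, so it concluded that the transition state would be central.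

The geometry of the calculation comes next. The ether bond O2-C8 starts out with an O2-C8 distance of 1.42 Å at the reactant end of the path. The optimised saddle point has an O2-C8 distance of 1.76 Å at the transition state. The forecast of 1.95 Å for O2-C8 turned out 0.19 Å too long. For the forming bond, the same structure has a C6-C5 distance of 2.15 Å. The forecast of 2.20 Å for C6-C5 turned out 0.05 Å too long, which counts as a hit. The path ends with a C6-C5 distance of 1.52 Å at the product end of the path.

Bonding at the saddle point can be read from electron counts as well as distances. Bond orders are Wiberg bond orders in the IAO basis and charges are IAO charges, at B3LYP-D3(BJ)/def2-SVP. The calculation assigns the forming bond a C6-C5 bond order of 0.37 at the transition state and the ether bond an O2-C8 bond order of 0.54. Around C7, the computed structure has a C7-O2 bond order of 1.32 beside a C6-C7 bond order of 1.46. Along the chain of C8, C1 and C5, it has a C8-C1 bond order of 1.36 beside a C1-C5 bond order of 2.30. The ether oxygen carries -0.34 e on O2 at the reactant end of the path and then -0.40 e on O2 at the transition state. Its neighbour across the ether bond has -0.05 e on C8 at the reactant end of the path and then -0.11 e on C8 at the transition state.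

How far have the two drawn bond changes come at this point? C6-C5 has covered 37% of the way to its product bond order, and O2-C8 has covered 43% of the way to its product bond order. The two forming and breaking bonds have made 40% of their change in bond order on average, and the calculation assigns a synchronicity of 0.93 at the transition state. The path runs in one stage. The blind forecast that the transition state would be central holds: this is a central transition state.

The energies remain. Unless something else is named, barriers are counted from the minimum at the reactant end of the path and given in free energy (harmonic, 1 atm), in the gas phase, at ωB97M-V/def2-TZVP//B3LYP-D3(BJ)/def2-SVP. Going from the gas phase to a conductor-like polarizable continuum model of acetonitrile at B3LYP-D3(BJ)/def2-SVP, in electronic energy, moves the barrier, counted from the reactant at its lowest located minimum, by 0.3 kcal/mol: the two values count as about the same. Going from the gas phase to a conductor-like polarizable continuum model of toluene at B3LYP-D3(BJ)/def2-SVP, in electronic energy, moves the barrier, counted from the reactant at its lowest located minimum, by 0.2 kcal/mol: the two values count as about the same. For the whole rearrangement, the calculation gives a reaction energy of -24.5 kcal/mol between the minima at the two ends of the path, in free energy (harmonic, 1 atm) at ωB97M-V/def2-TZVP//B3LYP-D3(BJ)/def2-SVP in the gas phase. On the geometries optimised at B3LYP-D3(BJ)/def2-SVP, the saddle point's and those of the minima on both sides, the barrier in free energy (harmonic, 1 atm) above the minimum at the reactant end of the path in the gas phase comes to 24.8 kcal/mol at B3LYP-D3(BJ)/def2-SVP, 22.4 kcal/mol at B3LYP-D3(BJ)/6-31G(d), 30.6 kcal/mol at M06-2X/def2-TZVP, 29.5 kcal/mol at ωB97X-D/def2-TZVP and 28.9 kcal/mol at ωB97M-V/def2-TZVP. The blind forecast of 28.0 kcal/mol for the barrier in free energy (harmonic, 1 atm) above the minimum at the reactant end of the path at ωB97M-V/def2-TZVP//B3LYP-D3(BJ)/def2-SVP in the gas phase turned out 0.9 kcal/mol too low, which counts as a hit.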